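Bonds to track in `C[N:9]=[C:8]=Nc1ccc(Cl)cc1.C[C:1](=[O:4])[OH:6]>>C[NH:9]/[C:8](=N/c1ccc(Cl)cc1)[O:4][C:1](C)=[O:6]`: N9-H6 forms, C8-O4 forms, O6-H6 breaks. The step drawn here, read from left to right, is an addition of a carboxylic acid to a carbodiimide over a ring of six, giving the O-acylisourea. Reading the drawing, H6 leaves O6 of the acid and ends on N9, the nitrogen that carries the methyl group. O4, the carbonyl oxygen of the acid, ends on C8, the central carbon of the carbodiimide. The other nitrogen, with the chlorophenyl ring on it, takes no new atom.

The rest of the bookkeeping also comes from the drawn structures: N9-C8 drops to a single bond, O4-C1 drops to a single bond, and C1-O6 rises to a double bond. The two oxygens of the acid swap roles. O4 ends as the link between C1 and C8, and O6 ends as the carbonyl oxygen. Two molecules go in and one comes out.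

Open questions for this saddle point: how high does it stand over the two separated molecules, and what happens to that height as the kind of energy changes? Which figure do I mean when I write "the barrier"? Note to self: keep the kind of energy beside every number from here on.

For the whole note, energies are given in electronic energy at ωB97M-V/def2-TZVP//B3LYP-D3(BJ)/def2-SVP in the gas phase and a barrier is counted from the separated molecules, unless something else is named. Starting from the bare electronic energy, the saddle point has a barrier that comes to 8.9 kcal/mol above the separated molecules, in electronic energy at ωB97M-V/def2-TZVP//B3LYP-D3(BJ)/def2-SVP in the gas phase.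

Same saddle point on every rung below. Zero-point energy is the next rung, and there the calculation arrives at a barrier that comes to 7.5 kcal/mol above the separated molecules, in electronic energy with zero-point energy at ωB97M-V/def2-TZVP//B3LYP-D3(BJ)/def2-SVP in the gas phase. Enthalpy gives a barrier that comes to 7.2 kcal/mol above the separated molecules, in enthalpy at ωB97M-V/def2-TZVP//B3LYP-D3(BJ)/def2-SVP in the gas phase. Written as a shift, going from electronic energy to enthalpy at B3LYP-D3(BJ)/def2-SVP in the gas phase lowers the barrier, counted from the separated molecules, by 1.7 kcal/mol.

Now the free energy. Its activation value is the difference between the transition state and the reactants at a stated temperature and standard state, and it is the quantity that enters the rate constant. The saddle point comes out with a barrier that comes to 19.3 kcal/mol above the separated molecules, in free energy (harmonic, 1 atm) at ωB97M-V/def2-TZVP//B3LYP-D3(BJ)/def2-SVP in the gas phase. Written as a shift, going from electronic energy to free energy (harmonic, 1 atm) at B3LYP-D3(BJ)/def2-SVP in the gas phase raises the barrier, counted from the separated molecules, by 10.4 kcal/mol.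

What about the treatment of the low modes? Swapping it, the calculation arrives at a barrier that comes to 20.4 kcal/mol above the separated molecules, in free energy (low modes after Grimme, 1 atm) at ωB97M-V/def2-TZVP//B3LYP-D3(BJ)/def2-SVP in the gas phase.

And the standard state? Changing it gives a barrier that comes to 17.4 kcal/mol above the separated molecules, in free energy (harmonic, 1 M) at ωB97M-V/def2-TZVP//B3LYP-D3(BJ)/def2-SVP in the gas phase. With the low modes treated as above, the same change gives a barrier that comes to 18.6 kcal/mol above the separated molecules, in free energy (low modes after Grimme, 1 M) at ωB97M-V/def2-TZVP//B3LYP-D3(BJ)/def2-SVP in the gas phase.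

Where does the step lead, once O4 sits on C8 and the former H6 sits on N9? The step has a reaction energy that comes to -10.3 kcal/mol between the minima at the two ends of the path, in electronic energy at ωB97M-V/def2-TZVP//B3LYP-D3(BJ)/def2-SVP in the gas phase. The same path has a reaction energy that comes to -8.0 kcal/mol between the minima at the two ends of the path, in electronic energy at B3LYP-D3(BJ)/def2-SVP in the gas phase.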